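To the forecaster the step was a four-electron ring closure of an open diene to a cyclobutene. The drawn structures show as much. The reactant `[CH2:2]=[CH:8][C:3](O)=[C:6](C)C` is an open chain of four carbon atoms, C2, C8, C3 and C6. C6 bears two methyl groups, C3 bears the hydroxy group, and C2 is an unsubstituted methylene end. In the product `C[C:6]1(C)[CH2:2][CH:8]=[C:3]1O` these four atoms make up a ring. C6-C2 forms as the new bond. C3-C6 drops to a single bond, C3-C8 rises to a double bond, and C8-C2 drops to a single bond.

The forecaster reasoned that the closure should cost energy, because a four-membered ring with one double bond would replace a conjugated diene. It reasoned that a transition state on such a path should resemble the product. The forecaster pictured termini that would already be pyramidalizing, with the ring substantially made, when the energy tops out. On the position of the saddle point it therefore expected a late one. For the forming bond it expected a separation on the short side for two carbon atoms still joining. For the barrier the forecaster thought of the closure of a simple diene as its point of departure. It reasoned that the two methyl groups on C6 would push the value up and that the hydroxy group would act the other way. The forecaster assumed that these two influences would roughly cancel.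

The geometry comes next. The calculation gives a C6-C2 distance of 2.23 Å at the transition state, against a C6-C2 distance of 1.58 Å at the product end of the path. For the electronic description a convention is needed: by bond order is meant the Wiberg bond order in the IAO basis, by charge the IAO charge, at B3LYP-D3(BJ)/def2-SVP. Around the ring of four reacting atoms the calculation gives a C6-C2 bond order of 0.54 at the transition state and a C3-C6 bond order of 1.26. The remaining two bonds show a C3-C8 bond order of 1.50 and a C8-C2 bond order of 1.37. On the progress of the new bond, C6-C2 stands at 53% of its change in bond order. As for the course of the path, the path runs in one stage. The charges at the two termini are given as C6 with a charge of -0.02 e at the reactant end of the path and C2 with a charge of -0.28 e. At the saddle point the calculation finds C6 with a charge of 0.03 e at the transition state and C2 with a charge of -0.25 e.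

The energies require their own convention: unless something else is named, an energy here is an electronic energy at M06-2X/def2-TZVP on geometries from B3LYP-D3(BJ)/def2-SVP in the gas phase, and a barrier is counted from the minimum at the reactant end of the path. For the closure the calculation gives a barrier of 44.9 kcal/mol in electronic energy above the minimum at the reactant end of the path at M06-2X/def2-TZVP//B3LYP-D3(BJ)/def2-SVP in the gas phase. For the balance of the step it gives a reaction energy of 3.7 kcal/mol in electronic energy between the minima at the two ends of the path at M06-2X/def2-TZVP//B3LYP-D3(BJ)/def2-SVP in the gas phase.

The verdicts can now be taken item by item. On the length of the forming bond: the blind forecast of 2.15 Å for C6-C2 at the transition state came out 0.08 Å too short, which counts as a hit. On the position of the saddle point: the blind forecast that the transition state would be late does not hold: the saddle point is central. On the barrier: the blind forecast of 41.0 kcal/mol for the barrier in electronic energy above the minimum at the reactant end of the path at M06-2X/def2-TZVP//B3LYP-D3(BJ)/def2-SVP in the gas phase came out 3.9 kcal/mol too low.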